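Student: What goes on in this step between the substrate and the phthalimide oxyl, and how high is its barrier?

Tutor: Let us read the drawing before anything else: `C1[C@@H:6]2[C@H](C[C@@H](CCCCc3nnn[nH]3)C1)C[C@H](NC2)C(O)=O.O=C1c2c(cccc2)C([N:2]1[O:9])=O>>C1[C:6]2[C@@H](C[C@H](N1)C(=O)O)C[C@H](CC2)CCCCc1nnn[nH]1.O=C1c2ccccc2C([N:2]1[OH:9])=O`. In the substrate, C6 is a ring-fusion carbon shared by two six-membered rings, and it carries H6. Its other neighbours are a methylene of the all-carbon ring, the second ring-fusion carbon, and a methylene bonded to the ring nitrogen. The carboxylic acid group sits on the carbon at the other side of that nitrogen. A four-carbon chain ending in a tetrazole ring hangs from the all-carbon ring. Neither group stands on C6 itself. In the phthalimide oxyl, O9 sits on N2, and N2 stands between two carbonyl groups.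

Now compare the two sides of the drawing. C6-H6 breaks and H6-O9 forms. Read left to right, the step is a hydrogen atom transfer to the phthalimide N-oxyl radical.

Two questions are open. How long are these two bonds at the saddle point, and what does the calculation show for N2-O9, which is drawn single on both sides?

The computed saddle point has lengths of 1.26 Å for H6-O9 and 1.29 Å for C6-H6 in the transition state. Beside them stand C6-H6 measuring 1.09 Å at the start of the path and H6-O9 measuring 0.99 Å at the product end of the path.

That leaves N2-O9. The computation gives N2-O9 measuring 1.25 Å at the start of the path, then N2-O9 measuring 1.32 Å in the transition state. Beside these stands N2-O9 measuring 1.36 Å at the path's product end.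

How high is the step, then, and where does it finish? Barriers are counted from the complex of the two partners, as gas-phase electronic energy. The neural network potential OrbMol v2 provided both geometries and energies. The potential stands in for ωB97M-V/def2-TZVPD. A small network taught on like steps at the potential's target DFT level adjusted the electronic energies and left the geometries unchanged. The step has a barrier that comes to 20.4 kcal/mol. For the whole step there is an energy of reaction of 11.3 kcal/mol from one end of the path to the other, the products lying together as one complex. The barrier starts from one arrangement and conformer of the partners, and a lower one is not ruled out. Electronic energies hold no zero-point energy, while a hydrogen moves in this step. Not drawn is a hydrogen bond at all three points, from a hydrogen on nitrogen that stays on its atom to a carbonyl oxygen (two bonds from N2).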